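In `c1ccc([N+:9](=[CH2:2])[O-:4])cc1` the methylene end C2 is double-bonded to N9, and N9 also bears O4 and a phenyl group; the formal charges are plus on N9 and minus on O4. In `c1cc(C[C:1]#[CH:7])co1` the triple bond C1-C7 has a hydrogen on C7, and C1 bears a methylene group that leads to a furan ring. The two reactants combine to `c1ccc([N:9]2[CH2:2][C:1](Cc3ccoc3)=[CH:7][O:4]2)cc1`, which holds a five-membered ring of N9, C2, C1, C7 and O4. Reading across the drawing, C2-C1 and O4-C7 are the two new bonds. C2-N9 drops to a single bond. C1-C7, triple as drawn on the left, is a double bond in the product. The phenyl group stays on N9, and the methylene group with its furan ring stays on C1.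

The step drawn here, read from left to right, is a 1,3-dipolar cycloaddition of a nitrone to an alkyne.

The saddle point and the minima on both sides were optimised at B3LYP-D3(BJ)/def2-SVP in the gas phase. At the saddle point the reacting atoms form a ring of five atoms. Every other level in this discussion is a single point on that set of structures. Two questions are open. What barrier and what reaction energy does the optimising level give? How far does each single-point level differ from it? What follows concerns these levels and this one saddle point.

Energies are given in electronic energy at B3LYP-D3(BJ)/def2-SVP in the gas phase and a barrier is counted from the separated molecules, unless something else is named. For the climb to the saddle point, the calculation finds a 3.9 kcal/mol barrier at B3LYP-D3(BJ)/def2-SVP in the gas phase, in electronic energy, above the separated molecules. The whole step, from the two reactants to the ring, comes out with a reaction energy of -55.1 kcal/mol at B3LYP-D3(BJ)/def2-SVP in the gas phase, in electronic energy, between the separate, relaxed molecules of the two sides.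

The first single point changes the basis set. On the same set of structures, the climb is computed as a 3.1 kcal/mol barrier at B3LYP-D3(BJ)/6-31G(d)//B3LYP-D3(BJ)/def2-SVP in the gas phase, in electronic energy, above the separated molecules. The whole step there has a reaction energy of -55.2 kcal/mol at B3LYP-D3(BJ)/6-31G(d)//B3LYP-D3(BJ)/def2-SVP in the gas phase, in electronic energy, between the separate, relaxed molecules of the two sides. In electronic energy in the gas phase, the change from B3LYP-D3(BJ)/def2-SVP to B3LYP-D3(BJ)/6-31G(d)//B3LYP-D3(BJ)/def2-SVP moves the barrier, counted from the separated molecules, by 0.8 kcal/mol: the two values count as about the same.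

Two single points remain, and they bring in a second functional, one basis set after another. With the basis set just used, the saddle point lies at a 6.3 kcal/mol barrier at M06-2X/6-31G(d)//B3LYP-D3(BJ)/def2-SVP in the gas phase, in electronic energy, above the separated molecules. For the whole step, the companion number is a reaction energy of -58.3 kcal/mol at M06-2X/6-31G(d)//B3LYP-D3(BJ)/def2-SVP in the gas phase, in electronic energy, between the separate, relaxed molecules of the two sides. In electronic energy in the gas phase, the change from B3LYP-D3(BJ)/def2-SVP to M06-2X/6-31G(d)//B3LYP-D3(BJ)/def2-SVP raises the barrier, counted from the separated molecules, by 2.4 kcal/mol.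

The last basis set in the series completes the comparison. Here the saddle point has an 8.7 kcal/mol barrier at M06-2X/6-311+G(d,p)//B3LYP-D3(BJ)/def2-SVP in the gas phase, in electronic energy, above the separated molecules. The ring product stands at a reaction energy of -52.1 kcal/mol at M06-2X/6-311+G(d,p)//B3LYP-D3(BJ)/def2-SVP in the gas phase, in electronic energy, between the separate, relaxed molecules of the two sides. In electronic energy in the gas phase, the change from B3LYP-D3(BJ)/def2-SVP to M06-2X/6-311+G(d,p)//B3LYP-D3(BJ)/def2-SVP raises the barrier, counted from the separated molecules, by 4.8 kcal/mol.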